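The forecaster had before it only the two drawn reactants, `[H]/[N:4]=[CH:6]\C=C` and `C=[N:2][NH:5]C`, the single product `C=C[CH:6]([NH:4][N:2]=C)[NH:5]C`, and the list of bonds that change. It had no geometry, no bond order and no energy of the saddle point. What the drawings show is plain enough. N5-C6 forms and N2-N4 forms, while N5-N2 breaks, and C6-N4 drops to a single bond. The four labelled atoms make up a four-membered ring of reacting atoms, and every hydrogen keeps its neighbour on both sides of the arrow.

The forecaster pictured the step as a four-centre exchange of the nitrogen-nitrogen single bond across the carbon-nitrogen double bond. It reasoned that the orbital topology of such a square array is unfavourable, and that the nitrogen lone pairs would relieve this only in part. The forecaster argued that the vinyl group would give up its conjugation with the imine as the carbon becomes tetrahedral, and that this loss should add to the barrier. The methyl group on the amino nitrogen was thought to help by making that nitrogen a better donor. The forecaster judged reactants and product to be close in stability, so it expected a central transition state. In that picture the breaking nitrogen-nitrogen bond would be stretched beyond a normal single bond, and the new carbon-nitrogen bond would still be noticeably longer than a full single bond.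

Bond orders (Wiberg, IAO basis) and IAO charges are ours, at B3LYP-D3(BJ)/def2-SVP on the geometries of the RGD1 data set. The saddle point and the energies are that set's own: electronic energies at B3LYP-D3/TZVP in the gas phase, each side as the set optimised it, each molecule on its own. The set assigned the saddle point to this reaction with a trained classifier, and it reports no path followed from it at a DFT level.

The geometry comes next. The saddle point shows lengths of 1.51 Å for N5-C6 and 2.13 Å for N2-N4 and 1.80 Å for N5-N2 at the transition state. The bond orders describe the same four-membered ring: the calculation gives N5-C6 with a bond order of 0.88 and N5-N2 with a bond order of 0.59. For the remaining two sides of the ring it gives N2-N4 with a bond order of 0.45 and C6-N4 with a bond order of 1.10. Expressed as shares of the change between reactants and product, N5-C6 has made 87% of its change in bond order, and N5-N2 has made 50% of its change in bond order. For the second new bond, N2-N4 has made 38% of its change in bond order. On the two new bonds: N5-C6 is further along than N2-N4 at the transition state. Over the whole set, the three forming and breaking bonds have made 59% of their change in bond order on average at the transition state. The charges at the two nitrogen atoms that become bonded are given as N4 with a charge of -0.58 e and N2 with a charge of -0.15 e.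

The energies complete the description. The calculation gives a barrier above the separate reactants that comes to 71.9 kcal/mol. Between the two sides it gives a -10.0 kcal/mol reaction energy. At this level it puts the product further below the separate reactants than the forecast of similar stability implied. For the back reaction it gives an 81.9 kcal/mol reverse barrier above the product.

The items of the forecast can now be taken one by one. On the position of the saddle point: the blind forecast that the transition state would be central holds: this is a central transition state. On the breaking bond: the blind forecast of 1.86 Å for N5-N2 at the transition state is 0.06 Å longer than the calculated value and counts as a hit. On the new carbon-nitrogen bond: the forecast of 2.02 Å for N5-C6 is 0.51 Å longer than the calculated value. On the height of the barrier: the blind forecast of 42.0 kcal/mol for the barrier lies 29.9 kcal/mol under the calculated value.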